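Let us begin with what the forecaster had in front of it: the two structures, the bonds that change, the level and the medium. What it could not see was any energy, any length or any charge from the calculation. So we put on the board exactly what it saw, `[O-][N+:3]([O-])=[CH:2]C1CCC1.[CH2:7]=[O:8]>>O=[N+:3]([O-])[C@@H:2](C1CCC1)[CH2:7][O-:8]`.

The step drawn here, read from left to right, is an addition of a nitronate to an aldehyde, the carbon-carbon step of the Henry reaction.

Partner A is `[O-][N+:3]([O-])=[CH:2]C1CCC1`, which bears C2 and N3, and partner B is `[CH2:7]=[O:8]`, which bears C7 and O8.

Let us read the drawing before anything else. C2 and C7 are the atoms that join, and C2-C7 is the one new bond. Nothing in the drawing breaks. C2-N3 drops to a single bond, C7-O8 drops to a single bond, and one of the bonds from N3 to oxygen rises to a double bond. The formal negative charge ends up on O8. Partner A also carries a four-membered ring of carbon atoms.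

Now let us follow the forecaster's thinking. The forecaster reasoned that C2 would act as a carbanion-like centre and attack C7. It reasoned that the energy cost would be set by how much the two partners must distort before the new bond pays off. It expected the negative charge of partner A to be spread from C2 onto the two nitro oxygens, which would leave C2 a moderately weak nucleophile. It expected C2 to pyramidalize and the nitro group to rotate out of conjugation during bond formation, and it judged that this would keep the transition state from being very early. The forecaster thought that partner B would be an exceptionally reactive acceptor with nothing to block its approach, and it reasoned that such an electrophile would pull toward an early transition state. The forecaster concluded that these two pulls would meet in a central geometry. It expected the step to release some energy, so the transition state should lie near the middle of the path. It reasoned that the climb would merely move charge from a spread-out anion to a localized one that the polar medium would stabilize, and it judged the barrier from that. It expected the forming C2-C7 bond to remain clearly longer than the final single bond.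

Now we turn to the calculated structures, and first we fix our terms: the charges are IAO charges and the bond orders are of Wiberg's kind, in the IAO basis, at B3LYP-D3(BJ)/ma-def2-SVP (with p functions on hydrogen). The calculation locates a saddle point with a single imaginary frequency of 200i cm-1. Its forming bond appears as a C2-C7 distance of 2.07 Å at the transition state. The forecast of 2.05 Å for C2-C7 was 0.02 Å too short, which counts as a hit. At the other end of our sketch we write a C2-C7 distance of 1.61 Å at the product end of the path.

Let us go back to the saddle point and look at its bonds through their orders. There the structure carries C2-C7 with a bond order of 0.41 at the transition state, C2-N3 with a bond order of 1.21 and C7-O8 with a bond order of 1.54. C2-C7 has covered 42% of the way to its product bond order. Where on the path does that place the saddle point? The blind forecast that the transition state would be central holds: the saddle point is central.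

Next comes the movement of charge between the partners. Partner A has given up 0.39 e of charge at the transition state, and partner B has taken up 0.39 e of charge at the transition state. On the carbon of partner A we compare C2 with a charge of -0.19 e at the reactant end of the path with C2 with a charge of -0.15 e at the transition state. On the carbon of partner B we compare C7 with a charge of 0.15 e at the reactant end of the path with C7 with a charge of 0.09 e at the transition state. For the frontier orbitals we set the two pairings side by side. The gap from the HOMO of partner B to the LUMO of partner A at B3LYP-D3(BJ)/ma-def2-SVP (with p functions on hydrogen), 7.6 eV, is larger than the gap from the HOMO of partner A to the LUMO of partner B at B3LYP-D3(BJ)/ma-def2-SVP (with p functions on hydrogen), 3.5 eV.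

Before any energy goes on the board, we agree on the convention: unless something else is named, an energy here is an enthalpy at ωB97M-V/def2-TZVP on geometries from B3LYP-D3(BJ)/ma-def2-SVP (with p functions on hydrogen) in a conductor-like polarizable continuum model of dimethyl sulfoxide, and a barrier is counted from the separated molecules; the geometries were optimised in that medium too. We start with the price of reaching the saddle-point shape. The electronic distortion energy of partner A at B3LYP-D3(BJ)/ma-def2-SVP (with p functions on hydrogen) in a conductor-like polarizable continuum model of dimethyl sulfoxide, 5.0 kcal/mol, is smaller than that of partner B, 7.7 kcal/mol. Against that bill we write an electronic interaction energy of -16.3 kcal/mol between the two distorted partners at the transition state at B3LYP-D3(BJ)/ma-def2-SVP (with p functions on hydrogen) in a conductor-like polarizable continuum model of dimethyl sulfoxide. For the step as a whole, the calculation gives a reaction energy in enthalpy between the separate, relaxed molecules of the two sides at ωB97M-V/def2-TZVP//B3LYP-D3(BJ)/ma-def2-SVP (with p functions on hydrogen) in a conductor-like polarizable continuum model of dimethyl sulfoxide that comes to -6.6 kcal/mol.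

That leaves the climb itself. Our first entry is a barrier in enthalpy above the complex of the two partners at ωB97M-V/def2-TZVP//B3LYP-D3(BJ)/ma-def2-SVP (with p functions on hydrogen) in a conductor-like polarizable continuum model of dimethyl sulfoxide that comes to 3.7 kcal/mol. Our second entry is a barrier in enthalpy above the separated molecules at ωB97M-V/def2-TZVP//B3LYP-D3(BJ)/ma-def2-SVP (with p functions on hydrogen) in a conductor-like polarizable continuum model of dimethyl sulfoxide that comes to 0.8 kcal/mol. The blind forecast of 9.0 kcal/mol for the barrier in enthalpy above the separated molecules at ωB97M-V/def2-TZVP//B3LYP-D3(BJ)/ma-def2-SVP (with p functions on hydrogen) in a conductor-like polarizable continuum model of dimethyl sulfoxide was 8.2 kcal/mol too high.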